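A: The problem as set. Given `C=C[C:3](N)([OH:6])[CH:4](C)[C:1](O)=[O:5]>>C=C[C:3](N)=[O:6].C[CH:4]=[C:1](O)[OH:5]`, how high is the barrier above the reactant, and what are the lengths of O5-H6, H6-O6 and C4-C3 at the transition state? The convention comes next.

The RGD1 data set gives the saddle point and the energies: electronic energies at B3LYP-D3/TZVP in the gas phase, each side as the set optimised it, each molecule on its own. Ours, on the set's geometries, are the bond orders (Wiberg, IAO basis) and the IAO charges, at B3LYP-D3(BJ)/def2-SVP. The set assigned the saddle point to this reaction with a trained classifier, and it reports no path followed from it at a DFT level.

B: Read the structures for me.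

A: In the reactant, C3 carries a vinyl group, an amino group, the hydroxyl O6-H6 and the carbon C4. C4 bears a methyl group and the acid carbon C1, whose carbonyl oxygen is O5. In the products, C3 belongs to an amide and C1 to an enediol. O5-H6 forms, H6-O6 breaks, C4-C3 breaks. C3-O6 rises to a double bond, C1-C4 rises to a double bond, and C1-O5 drops to a single bond. The reacting atoms form a ring of six at the saddle point.

B: What would one say without numbers?

A: The forecaster reasoned that the amino group on C3 should support the developing carbonyl. It argued that trading an acid for an enediol and cutting a carbon-carbon bond should be costly. The forecaster thought the carbon-carbon bond should be stretched but not broken, since it took C4 to be poorly stabilised as a carbanion, probably wrongly, as the acid's carbonyl would stabilise that anion as an enolate. It expected H6 to lie somewhat closer to O6 than to O5.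

B: And the climb?

A: The saddle point stands at a barrier above the reactant that comes to 26.3 kcal/mol. The blind forecast of 38.0 kcal/mol for the barrier came out 11.7 kcal/mol too high.

B: The other side of the hill?

A: The calculation gives a 21.0 kcal/mol reaction energy. That leaves a 5.3 kcal/mol reverse barrier above the separate products.

B: Now the geometry.

A: The optimised structure has lengths of 1.37 Å for O5-H6 and 1.09 Å for H6-O6 and 2.40 Å for C4-C3 at the transition state. On the proton's new contact: the forecast of 1.25 Å for O5-H6 came out 0.12 Å too short, which counts as a hit. For the carbon-carbon distance, the forecast of 2.05 Å for C4-C3 came out 0.35 Å too short.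

B: How far has each bond changed there?

A: In shares of bond order, C4-C3 has made 71% of its change in bond order, and O5-H6 has made 31% of its change in bond order. At the transition state, O5-H6 and H6-O6 are about equally far along.

The answer: a barrier of 26.3 kcal/mol above the reactant at B3LYP-D3/TZVP; O5-H6 at 1.37 Å and H6-O6 at 1.09 Å and C4-C3 at 2.40 Å at the transition state.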